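`C[C:8](C)=[CH:2]N.C[C:6](C)=[NH:5]`

Two methyl groups sit on C8, and right next to it, on C2, sit an amino group and a single hydrogen. Two more methyl groups sit on C6, and its neighbour N5 carries one hydrogen. Drawn out, the reaction is `C[C:8](C)=[CH:2]N.C[C:6](C)=[NH:5]>>C[C:6]1(C)[NH:5][CH:2](N)[C:8]1(C)C`. One partner is an enamine, with C8 and C2 joined by a double bond, and the other is an imine, with C6 and N5 joined by a double bond. Two bonds form, C6-C8 and N5-C2, and C8-C2 and C6-N5 each drop to a single bond. Those are the changes anyone can count off the page. The product as drawn has a four-membered ring with one nitrogen in it. Two of its carbons, C6 and C8, each carry two methyl groups, and the amino group stays on C2.

From these structures alone, a forecaster expected a strongly polar path. The forecaster reasoned that the amino group on C2 would push electron density onto C8. That should make C8 the nucleophilic end and C6 the electrophilic end. The forecaster expected C8 to attack C6 first, leaving positive charge at C2 and negative charge at N5. Only after that should N5 swing onto C2 and close the ring. The forecaster concluded that C6-C8 would change before N5-C2, and that the path would run in two stages. The forecaster judged that making a bond between two carbons that each carry two methyl groups would be costly. It reasoned that separating charge would cost energy too, and that the amino group should help. It inferred a figure for the barrier from these costs. It pictured the transition state lying centrally, since the charge separation should be only partly complete there.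

Now to what the calculation says. The level is B3LYP-D3(BJ)/def2-SVP in the gas phase and the energies are given in electronic energy, unless something else is named; a barrier is counted from the complex of the two partners. For the bonds, the bond orders are of Wiberg's kind, in the IAO basis. In the calculation the reacting atoms C6, C8, C2 and N5 form a ring of four atoms at the transition state. What is left is to read the energy and the two gaps along the path, from the partners to the ring. The gaps to keep an eye on are C6-C8 and N5-C2. At 6% of the stretch of the path in which the bonds change the electronic energy at B3LYP-D3(BJ)/def2-SVP in the gas phase is 38.9 kcal/mol above the complex of the two partners, with C6-C8 at 2.32 Å (bond order 0.09), N5-C2 at 2.41 Å (0.03).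

Next comes the top of the climb. Where does it stand? The transition state lies at 36% of the stretch of the path in which the bonds change. And how high is it? The calculation gives a barrier of 58.5 kcal/mol in electronic energy above the complex of the two partners at B3LYP-D3(BJ)/def2-SVP in the gas phase. Beside it stands a barrier of 59.5 kcal/mol in electronic energy above the complex of the two partners at ωB97M-V/def2-TZVP//B3LYP-D3(BJ)/def2-SVP in the gas phase. The blind forecast of 30.0 kcal/mol for the barrier in electronic energy above the complex of the two partners at B3LYP-D3(BJ)/def2-SVP in the gas phase lies 28.5 kcal/mol under the calculated value. For the position of that saddle point, the blind forecast that the transition state would be central does not hold: judged by how far the bond changes have come, the transition state is early.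

Do C6-C8 and N5-C2 change together or one after the other? C6-C8 reaches half of its change at 39% of the stretch of the path in which the bonds change, and N5-C2 reaches half of its change at 47% of that stretch. The blind forecast that C6-C8 would change before N5-C2 along the path has the numbers leaning in its favour: they put C6-C8 ahead, though not by enough on every measure for a firm call. Then the form of the path: the forecast that the path would run in two stages does not hold: the path has a single stage.

The next place worth a look lies past the saddle point, and the same two gaps are the thing to read. At 73% of the stretch of the path in which the bonds change the electronic energy at B3LYP-D3(BJ)/def2-SVP in the gas phase is 32.1 kcal/mol above the complex of the two partners, with C6-C8 at 1.80 Å (bond order 0.84), N5-C2 at 1.91 Å (0.73). At 73% of that stretch the path is not yet at its end: the energy there lies 32.2 kcal/mol above the minimum at the product end of the path. The step as a whole has a -0.1 kcal/mol reaction energy in electronic energy between the minima at the two ends of the path at B3LYP-D3(BJ)/def2-SVP in the gas phase.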